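Which bonds have to be made and broken in this step, and between which labelled atoms? Start from the drawing: `CC(=O)O[C:3]1=[CH:9][C@H:2](C)[S:6](=O)(=O)[CH2:1]1>>CC(=O)O[C:3](/[CH:9]=[CH:2]/C)=[CH2:1].O=[S:6]=O`. As drawn, from left to right, this step is a cheletropic loss of sulfur dioxide from a 3-sulfolene to a diene.

You can answer the question from the labels. Two bonds break, C2-S6 and C1-S6, and both belong to S6. Does any new pair of atoms become joined? No: C1, C3, C9 and C2 are already connected as a chain inside the reactant's ring of five atoms, which S6 closes. S6 departs with its two oxygens as sulfur dioxide, `O=S=O`.

What happens to the carbon skeleton? The ring's drawn double bond lies between C9 and C3, and C9-C3 drops to a single bond. C2-C9 rises to a double bond, and C3-C1 rises to a double bond as well.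

What sits at the reacting atoms? C3 bears an acetoxy group through its oxygen, C9 bears one hydrogen, and C1 carries two hydrogens. C2 is a stereocentre with a methyl group and one hydrogen. In the diene, `[CH2:1]=[C:3](/[CH:9]=[CH:2]/C)OC(C)=O`, C1 is a methylene end, and you find the methyl group and C3 drawn trans across C2-C9.

The barriers told here are electronic energies, all at B3LYP-D3(BJ)/def2-SVP; a solvent model enters by single points alone, on the geometries optimised in the gas phase; each barrier stands above the reactant at its lowest located minimum. From the gas phase to a conductor-like polarizable continuum model of toluene this step's barrier goes from 19.2 kcal/mol to 19.1 kcal/mol: the change of medium shifts the barrier by -0.1 kcal/mol. Among the steps counted for the class, 494 in all, eight of ten shifts lie from +0.1 kcal/mol to +1.2 kcal/mol, around a median of +0.7 kcal/mol; this step, itself counted, lies below that span. Turning to a further step of this class, add 0.7 kcal/mol to the value in the gas phase, and the result estimates that step's barrier in the conductor-like model of toluene, in most cases within 0.6 kcal/mol (so far does the span reach from its median); the margin speaks of the shift alone and leaves open whether the continuum model is right; the margin of this class is larger than half of its median shift (0.6 kcal/mol against 0.7 kcal/mol): in eight of ten counted steps the barrier shifts the same way, by +0.1 kcal/mol at one end and +1.2 kcal/mol at the other. Carried out on this step, the rule gives 19.2 kcal/mol plus 0.7 kcal/mol, that is 19.9 kcal/mol; the calculation in the conductor-like model of toluene gives 19.1 kcal/mol; the two lie 0.8 kcal/mol apart, outside the margin; had nothing been added, only 0.1 kcal/mol would lie between the two: this step is served better without the rule.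

How often such an estimate holds was counted on some computed cases of the class; for further cases it may hold less often.

On the same geometries the more reliable ωB97M-V/def2-TZVP gives this step a gas-phase barrier of 32.3 kcal/mol.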